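`C[C:1]#[N+:3][N-:8][C:9](C1OCCO1)=[O:4]`

Look at the atoms C1, N3, N8, C9 and O4 in `C[C:1]#[N+:3][N-:8][C:9](C1OCCO1)=[O:4]>>C[c:1]1[n:3][n:8][c:9](C2OCCO2)[o:4]1`: which bonds have to be made, and which have to be broken? As drawn, from left to right, this step is a ring closure of an N-acyl nitrile imine to a 1,3,4-oxadiazole.

Start with the left side. What sits on C1? A methyl group, and C1 is drawn with a triple bond to N3. N3 carries a formal positive charge and its neighbour N8 a formal negative charge. N8 is joined by a single bond to C9, and C9 is a carbonyl carbon, with a double bond to O4. What else does C9 bear? A five-membered ring of two oxygens and three carbons, attached through the ring carbon that stands between the two oxygens. You find that ring and the methyl group on both sides of the arrow, unchanged as drawn.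

Now the bonds. You have a chain of five atoms, C1, N3, N8, C9 and O4, and the one bond to make is C1-O4, which joins the two ends of that chain. Which bond has to be broken outright? None of them. Three bonds change their order as drawn. C1-N3 drops from a triple to a double bond. N8-C9 rises to a double bond. C9-O4 drops to a single bond.

What is new in the product? A five-membered ring of C1, N3, N8, C9 and O4, in which O4 is bonded to both C1 and C9. C1 still bears its methyl group, C9 still bears its ring with the two oxygens, and no formal charge remains.

Gas phase, electronic energies, barriers from the reactant at its lowest located minimum; the geometries come from B3LYP-D3(BJ)/def2-SVP. At B3LYP-D3(BJ)/def2-SVP this step's barrier is 7.3 kcal/mol, at ωB97M-V/def2-TZVP 5.5 kcal/mol: a move by -1.8 kcal/mol. For that change the class's median is -1.6 kcal/mol over 97 steps computed alike; eight of ten lie between -2.3 kcal/mol and -1.4 kcal/mol; this step lies inside that span. For a next step of this class computed alike: add the class's median to the barrier at B3LYP-D3(BJ)/def2-SVP and allow for 0.7 kcal/mol: in eight of ten or more of these steps the sum lay that near the barrier at ωB97M-V/def2-TZVP. For this step the sum is 5.7 kcal/mol and the barrier at ωB97M-V/def2-TZVP 5.5 kcal/mol: 0.2 kcal/mol apart, within the allowance; with nothing added the two barriers lie 1.8 kcal/mol apart; this step is itself among the 97 steps counted.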